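Look at the starting molecule `[H]/N=[C:9](/[NH2:2])[NH:8]/[C:5](=N/[H])[CH:7]=C` before anything else, and find the groups around the named atoms. C9 is the central carbon of a guanidine-like unit: it carries an imine nitrogen, the amino nitrogen N2 with its hydrogen H2, and the bridging nitrogen N8. N8 links C9 to C5, and C5 carries an imine nitrogen of its own and the vinyl group, attached through C7. Now trace the atoms H2, N2, C9, N8, C5 and C7. You get a ring of six reacting atoms, closed by the contact between H2 and C7.

What has to happen? The whole step is `[H]/N=[C:9](/[NH2:2])[NH:8]/[C:5](=N/[H])[CH:7]=C>>N=[C:9]=[NH:2].C=[CH2:7].N=[C:5]=[NH:8]`. Three bonds break: N2-H2 breaks, N8-C9 breaks, C5-C7 breaks. One bond, C7-H2, forms. Three molecules leave: ethylene and two copies of `N=C=N`.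

What would you expect from the drawing alone? A forecaster who saw only the structures reasoned as follows. It thought that the hydrogen on a guanidine nitrogen would be handed over easily to C7. The forecaster judged N8-C9 to be a stiff bond, conjugated within the guanidine, so it expected this bond to be the reluctant one. The hydrogen should therefore move early, with C5-C7 loosening alongside, and N8-C9 should let go only afterwards. That sequence was expected to give the path two stages. The forecaster reasoned that making three separate molecules would cost energy, so the transition state should sit late. The cyclic arrangement and the conjugation were expected to keep the price of the climb within reach.

Now walk along the computed path. Two conventions come beforehand: bond orders are Wiberg bond orders in the IAO basis, and energies are given in electronic energy at B3LYP-D3(BJ)/def2-SVP in the gas phase, unless something else is named, and a barrier is counted from the minimum at the reactant end of the path.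

Where do the four bonds of the ring stand at the start of the stretch? In the calculation, at 1% of the stretch of the path in which the bonds change the electronic energy at B3LYP-D3(BJ)/def2-SVP in the gas phase is 22.7 kcal/mol above the minimum at the reactant end of the path, with C7-H2 at 1.91 Å (bond order 0.05), N2-H2 at 1.01 Å (0.86), N8-C9 at 1.42 Å (1.05), C5-C7 at 1.71 Å (0.90).

Next, watch the hydrogen between N2 and C7, and keep an eye on the two heavy-atom bonds. Where is the top? The transition state lies at 38% of the stretch of the path in which the bonds change. Look at each of the four bonds there: at 38% of the stretch of the path in which the bonds change the electronic energy at B3LYP-D3(BJ)/def2-SVP in the gas phase is 86.7 kcal/mol above the minimum at the reactant end of the path, with C7-H2 at 1.19 Å (bond order 0.67), N2-H2 at 1.58 Å (0.23), N8-C9 at 1.53 Å (0.81), C5-C7 at 2.20 Å (0.25).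

How does the hydrogen travel? For its two bonds, along the path N2-H2 and C7-H2 change together. And the bond between the two carbons, set against the bridging bond? Along the path C5-C7 changes before N8-C9. Concerning the sequence that was put forward, the blind forecast that N2-H2 would change before N8-C9 along the path holds: along the path N2-H2 changes before N8-C9.

Does the path then split into parts? On its shape, the forecast that the path would run in two stages does not hold: the path runs in one stage.

What about the place of the saddle point? The forecast that the transition state would be late holds: judged by how far the bond changes have come, the transition state is late.

That leaves the height of the climb. The path's own top corresponds to a barrier in electronic energy above the minimum at the reactant end of the path at B3LYP-D3(BJ)/def2-SVP in the gas phase that comes to 86.7 kcal/mol. Single points on the same geometries give a barrier in electronic energy above the minimum at the reactant end of the path at ωB97M-V/def2-TZVP//B3LYP-D3(BJ)/def2-SVP in the gas phase that comes to 91.8 kcal/mol. As to the height, the blind forecast of 42.0 kcal/mol for the barrier in electronic energy above the minimum at the reactant end of the path at B3LYP-D3(BJ)/def2-SVP in the gas phase came out 44.7 kcal/mol too low.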